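Look at the step on the board: `CC(=O)[N-:1]/[N+:6](C)=[N:5]/C1CC1.Cl[C:8]#[CH:3]>>CC(=O)[N:1]1[N:6](C)[N:5](C2CC2)[C:8](Cl)=[CH:3]1`. The forecaster's first thought on seeing these structures: N1 would be the nucleophilic end of the dipole, with N5 as the electrophilic end. It reasoned that the acetyl group could delocalize only part of the charge on N1.

The step drawn here, read from left to right, is a 1,3-dipolar cycloaddition of an azimine to an alkyne.

Partner A is `CC(=O)[N-:1]/[N+:6](C)=[N:5]/C1CC1`, which bears N1, N5 and N6, and partner B is `[CH:3]#[C:8]Cl`, which bears C3 and C8.

What can you read off the drawing for yourself? N1 carries the acetyl group and the formal negative charge. N6 carries the methyl group and the formal positive charge, and N5 carries the cyclopropyl group. On the other partner, chlorine stands on C8 and hydrogen on C3. Which bonds must form? N5-C8 and N1-C3 are the new bonds. N5-N6 drops to a single bond, and C8-C3 is drawn triple on the left and double on the right. The product holds a five-membered ring.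

Now go back to the forecaster. Where on the alkyne should N1 attack? The forecaster reasoned that attack should go to C3, the carbon bearing hydrogen. It argued that negative character would then build up on C8, where the chlorine could stabilize it. So the forecaster expected N1-C3 to be the shorter forming bond at the transition state, and it expected N5-C8 to stay clearly longer.

How high should the barrier be? The forecaster thought that azimines would react readily. It judged that partner B would be a small and moderately activated reaction partner. The forecaster assumed that the acetyl and cyclopropyl groups would leave the approach open. It expected some cost from losing the conjugation of the dipole, and it expected a further cost from the distortion that brings the two ends into bonding distance.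

And where on the path should the transition state fall? The forecaster reasoned that two new bonds and a ring should make the step strongly exothermic. It concluded that the transition state should come before the midpoint of the path and should be early.

You have the forecast, so let us turn to the calculation. The path runs in one stage. What do the forming bonds look like? The optimised structure has N5-C8 measuring 2.26 Å at the transition state. The forecast of 2.50 Å for N5-C8 is 0.24 Å longer than the calculated value. Next comes N1-C3 measuring 2.13 Å. The forecast of 2.15 Å for N1-C3 is 0.02 Å longer than the calculated value and counts as a hit. For comparison, turn to the finished ring: the calculation has N5-C8 measuring 1.40 Å at the product end of the path and N1-C3 measuring 1.42 Å.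

How far have the bonds come? You need one definition to read that: by bond order is meant the Wiberg bond order in the IAO basis, by charge the IAO charge, at B3LYP-D3(BJ)/def2-SVP. The structure on the path's summit carries N5-C8 with a bond order of 0.27 at the transition state and N1-C3 with a bond order of 0.31. And the two bonds already present in the partners? Here you find N5-N6 with a bond order of 1.38 and C8-C3 with a bond order of 2.46. Put the forming bonds on a common scale, and N5-C8 stands at 24% of its change in bond order, while N1-C3 stands at 29% of its change in bond order. On average the two forming bonds stand at 27% of their change in bond order, with a synchronicity of 0.92 at the transition state. The blind forecast that the transition state would be early holds: the transition state is early.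

That brings you to the energies, and first to the convention: unless something else is named, an energy here is an electronic energy at ωB97M-V/def2-TZVP on geometries from B3LYP-D3(BJ)/def2-SVP in the gas phase, and a barrier is counted from the complex of the two partners. What does the whole step deliver? Across the path the calculation finds a -53.8 kcal/mol reaction energy in electronic energy between the minima at the two ends of the path at ωB97M-V/def2-TZVP//B3LYP-D3(BJ)/def2-SVP in the gas phase. Which partner pays more to reach the shape of the transition state? The electronic distortion energy of partner B at B3LYP-D3(BJ)/def2-SVP in the gas phase, 11.8 kcal/mol, is larger than that of partner A, 6.4 kcal/mol. Against that distortion stands an electronic interaction energy of -11.1 kcal/mol between the two distorted partners at the transition state at B3LYP-D3(BJ)/def2-SVP in the gas phase.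

How high, then, is the barrier? In the calculation, with the saddle point and the minima on both sides kept as optimised at B3LYP-D3(BJ)/def2-SVP, the barrier in electronic energy above the complex of the two partners in the gas phase comes to 15.7 kcal/mol at B3LYP-D3(BJ)/def2-SVP, 20.5 kcal/mol at B3LYP/6-31G(d), 15.5 kcal/mol at B3LYP-D3(BJ)/6-31G(d), 18.8 kcal/mol at M06-2X/6-311+G(d,p) and 19.8 kcal/mol at ωB97M-V/def2-TZVP. The blind forecast of 17.0 kcal/mol for the barrier in electronic energy above the complex of the two partners at ωB97M-V/def2-TZVP//B3LYP-D3(BJ)/def2-SVP in the gas phase lies 2.8 kcal/mol under the calculated value.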